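`[H]/N=[CH:1]/[NH:3][CH:4](C)[CH:9]=C`

Student: Which bonds have to form and break in this step, and what do two kinds of calculation say of its barrier?

Tutor: N3-C9 has to form and C4-C9 has to break, in the reaction `[H]/N=[CH:1]/[NH:3][CH:4](C)[CH:9]=C>>[H]/N=[CH:1]/[N@@H+:3]([CH:9]=C)[CH-:4]C`. In this step a carbon-nitrogen bond forms and a carbon-carbon bond breaks; the steps of its class, steps that start from one molecule, taken from two public data sets and computed anew, all share this pattern of bonds between the same elements. The sorting looks at the changing bonds and at which of them share an atom, at nothing beyond in the molecule; the members hold up to 10 non-hydrogen atoms.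

Let us read the drawing along the chain of the reactant. At one end stands C1, which carries one hydrogen and a double bond to a nitrogen bearing a hydrogen of its own. C1 is also joined to N3, a neutral nitrogen with one hydrogen. N3 is bonded onward to C4, a carbon that carries one hydrogen and a methyl group. C4 holds C9, the inner carbon of a vinyl group, whose other end is a methylene end. The molecule is an open chain with no formal charge.

In the product the vinyl group stands on N3. N3 has four bonds, to C1, C4, C9 and its hydrogen, and bears a formal positive charge. C4, with three bonds, bears a formal negative charge, right beside it.

Both barriers are electronic energies in the gas phase, counted from the minimum at the reactant end of the path, on geometries from B3LYP-D3(BJ)/def2-SVP. +1.6 kcal/mol: by so much this step's barrier moves from M06-2X/def2-TZVP, 89.2 kcal/mol, to ωB97M-V/def2-TZVP, 90.8 kcal/mol. Of its class 297 steps are computed alike: for them that move has a median of -0.6 kcal/mol, and eight of ten lie between -1.4 kcal/mol and +2.3 kcal/mol: this step lies inside that span. The class's median move, -0.6 kcal/mol, is smaller than the allowance, so it is the allowance that counts; for a next step computed alike expect the barrier at ωB97M-V/def2-TZVP within 2.9 kcal/mol of its barrier at M06-2X/def2-TZVP plus the class's median: of the steps counted, eight of ten or more bear that out. 1.6 kcal/mol is this step's miss with nothing added, 2.2 kcal/mol its miss with the median added (89.2 kcal/mol gives 88.6 kcal/mol, against 90.8 kcal/mol at ωB97M-V/def2-TZVP); the second is within the allowance; here the barrier at M06-2X/def2-TZVP taken as it is lies nearer than the sum. The 297 steps counted include this step.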